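The ring of reacting atoms at the saddle point has five members, and I read them off the reaction as drawn: `COC(=O)C[N+:2](=[CH2:9])[O-:8].C/[CH:6]=[CH:5]\OC(F)(F)F>>COC(=O)C[N:2]1[CH2:9][C@@H:6](C)[C@@H:5](OC(F)(F)F)[O:8]1`. They are C9, N2, O8, C5 and C6.

As drawn, from left to right, this step is a 1,3-dipolar cycloaddition of a nitrone to an alkene.

I go through the left side atom by atom. N2 carries a formal plus charge and O8 a formal minus charge. C9 is the methylene end, double-bonded to N2. N2 also holds a methylene carbon that leads to the ester group. In the second molecule, C6 bears the methyl group and C5 bears the trifluoromethoxy group.

Now the bonds. Two bonds form. C9-C6 is one new bond, and O8-C5 is the other. C9-N2 drops to a single bond. C6-C5 drops to a single bond. The product has no formal charge left on N2 or O8. The saddle point is endo, with methyl as the reference group.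

I fix the structures next. The saddle point and the minima on both sides were optimised at B3LYP-D3(BJ)/def2-SVP. Every other level here is a single point on those geometries.

The setting, unless another is named: electronic energy, B3LYP-D3(BJ)/def2-SVP, the gas phase, with a barrier measured from the separated molecules.

Two questions are open. What does a change of level do to the barrier of this step? And how high is that barrier at each level?

I take B3LYP/6-31G(d) to begin with. With B3LYP-D3(BJ)/def2-SVP as the reference, B3LYP/6-31G(d)//B3LYP-D3(BJ)/def2-SVP gives a barrier, counted from the separated molecules, that is 7.7 kcal/mol higher, in electronic energy in the gas phase.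

I take ωB97X-D/def2-TZVP next. With B3LYP-D3(BJ)/def2-SVP as the reference, ωB97X-D/def2-TZVP//B3LYP-D3(BJ)/def2-SVP gives a barrier, counted from the separated molecules, that is 8.9 kcal/mol higher, in electronic energy in the gas phase.

Now I want the barriers themselves, with the geometry's own level at the head. Keeping the structures of the saddle point and of the minima on both sides as B3LYP-D3(BJ)/def2-SVP gave them, the barrier in electronic energy above the separated molecules in the gas phase is 6.3 kcal/mol at B3LYP-D3(BJ)/def2-SVP, 14.0 kcal/mol at B3LYP/6-31G(d) and 15.2 kcal/mol at ωB97X-D/def2-TZVP.

One question remains: how much energy does the whole step release at each level, in the same sequence?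

I start from the level of the geometry, where the calculation arrives at a -40.7 kcal/mol reaction energy at B3LYP-D3(BJ)/def2-SVP in the gas phase, in electronic energy, between the separate, relaxed molecules of the two sides. Next I write down a -35.3 kcal/mol reaction energy at B3LYP/6-31G(d)//B3LYP-D3(BJ)/def2-SVP in the gas phase, in electronic energy, between the separate, relaxed molecules of the two sides. My final entry is a -39.5 kcal/mol reaction energy at ωB97X-D/def2-TZVP//B3LYP-D3(BJ)/def2-SVP in the gas phase, in electronic energy, between the separate, relaxed molecules of the two sides.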